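`[CH3:6][n:4]1[c:1]([n:2]c2c1ncnc2N[C@@H]1CN(C(CC)=O)CC1)-[c:3]1[c:5](n(c[cH:8]1)CC)[CH3:9]`

The part that moves here is the bond C3-C1, which ties a pyrrole ring to the five-membered half of a purine. Here is the whole molecule, with its labels: `[CH3:6][n:4]1[c:1]([n:2]c2c1ncnc2N[C@@H]1CN(C(CC)=O)CC1)-[c:3]1[c:5](n(c[cH:8]1)CC)[CH3:9]`

What happens here is a turn around the bond that joins two aromatic rings, by way of the flat form. Which atoms flank that bond? Around C3-C1, C5 bears a methyl group, C8 bears a hydrogen, N4 bears a methyl group and N2 is bare. Away from the moving bond, an ethyl group sits on the pyrrole nitrogen, and the six-membered half of the purine carries an amino link to a five-membered ring with an acyl group on its nitrogen. What must happen as the rings turn? Going through the plane brings C5 past N2 and C8 past N4. Where do the figures below come from? The neural network potential OrbMol v2 supplied both energies and geometries.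

A forecaster saw only the drawing and the motion. The forecaster noted that both rings were five-membered, that their outer bonds splayed widely, and that groups beside the moving bond therefore clashed less than on six-membered rings, while the electron-rich pyrrole donated into the electron-poor purine and favoured flatness. In the starting arrangement the methyl on C5 seemed to cost little beside the lone pair of N2, perhaps even gaining a weak contact through its hydrogens H9, whereas H8 on C8 pushed moderately against the methyl on N4, and together these pointed to a moderate twist. The flat form in this orientation was judged only a little above the minimum, and the perpendicular form somewhat above that, with its conjugation lost. The costly step, the forecaster reasoned, was the other flat form, where the methyl on C5 met the methyl on N4 head-on, and splaying and ring bending gave only partial relief. That crossing was taken as the barrier for a full turn. The ethyl on the pyrrole nitrogen and the distant amino side chain were set aside as negligible.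

Now take the computed path in order, and keep your eye on the atoms you have just met. The twist of one ring against the other moves from about 35° through 0° in the transition state to about 35°. The guess of 35° for the twist at the start met the computed value. The torsion C5-C3-C1-N4 is 179° in the transition structure. Look next at the two edges of the pass. On the edge where C5 faces N2, the closest contact at the transition state is H9···N2 at 2.25 Å. Where C8 passes N4, H8···H6 closes to 2.21 Å at the saddle. What about the moving bond itself? C3-C1 keeps the value 1.46 Å from start to end. The angle C3-C1-N2 moves from 125° at the start to 124° in the transition structure and to 125° at the end. The potential approximates ωB97M-V with def2-TZVPD. What does the passage cost? Gas-phase electronic energy is meant, counted from the starting form. The path runs through a saddle point 1.2 kcal/mol above the start. One starting conformer underlies the barrier. End minus start comes to 0.1 kcal/mol, and the two count as level. How did the forecast fare on the barrier? For the barrier the guess stood at 8.5 kcal/mol, 7.3 kcal/mol too high. A second flat form, C5 beside N4, was left out.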